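We begin with the forecaster's first look at the board. The structures on it are these: `C[Si](C)(C)Oc1ccc[n:4][c:5]1[N:8]=[N+:9]=[N-:2]>>C[Si](C)(C)Oc1ccc[n:4]2[c:5]1[n:8][n:9][n:2]2`. As drawn, from left to right, this step is an azide-tetrazole ring closure. Let us read the drawing slowly before anyone reaches for a number. On the left we have a pyridine ring. Its nitrogen is N4, and the carbon beside it, C5, carries the azide chain N8, N9, N2, with N2 at the far end. The ring carbon on the other side of C5 carries the trimethylsiloxy group through its oxygen. In the drawing the azide has a formal plus on N9 and a formal minus on N2, and the structure on the right has neither. That product has a five-membered ring fused to the six-membered pyridine ring. N4-N2 forms and no bond breaks.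

The forecaster pictured N2 swinging onto N4 as the one event that should matter, with the lone pair of N4 reaching for the azide end. The forecaster reasoned that the closure should be facile because the reacting atoms would be held close and the product would gain an aromatic ring. The main cost should be the bending of the azide and a partial disturbance of the pyridine ring. The forecaster judged that the siloxy group would have a small effect on the barrier. Its figure for the barrier would rest on those costs. The forecaster argued that the bending should start at the outset and that the aromatic gain would arrive only at the product end. It judged that the step would release only a moderate amount of energy. The saddle point should therefore be central, with the forming bond a little past the midpoint of its way.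

Now we turn to the calculation, and to how high the climb is. The level is ωB97M-V/def2-TZVP//B3LYP-D3(BJ)/def2-SVP in the gas phase and the energies are given in enthalpy, unless something else is named; a barrier is counted from the minimum at the reactant end of the path. For closing the ring the calculation gives a barrier in enthalpy above the minimum at the reactant end of the path at ωB97M-V/def2-TZVP//B3LYP-D3(BJ)/def2-SVP in the gas phase that comes to 17.9 kcal/mol. The blind forecast of 22.0 kcal/mol for the barrier in enthalpy above the minimum at the reactant end of the path at ωB97M-V/def2-TZVP//B3LYP-D3(BJ)/def2-SVP in the gas phase came out 4.1 kcal/mol too high. Over the whole step we then have a reaction energy of -6.8 kcal/mol in enthalpy between the minima at the two ends of the path at ωB97M-V/def2-TZVP//B3LYP-D3(BJ)/def2-SVP in the gas phase.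

How far apart are the two atoms of the new bond? The optimised structures have an N4-N2 distance of 2.03 Å at the transition state and an N4-N2 distance of 1.35 Å at the product end of the path. The blind forecast of 1.95 Å for N4-N2 at the transition state came out 0.08 Å too short, which counts as a hit.

Next we want the electrons. The charges are IAO charges and the bond orders are of Wiberg's kind, in the IAO basis, at B3LYP-D3(BJ)/def2-SVP. On the ring side of the new bond we find N4 with a charge of -0.31 e at the reactant end of the path and N4 with a charge of -0.18 e at the transition state. On the azide side stand N2 with a charge of -0.14 e at the reactant end of the path and N2 with a charge of -0.07 e at the transition state.

And where do the bonds stand at the saddle point? The computed structure has an N4-N2 bond order of 0.41, a C5-N8 bond order of 1.13 and an N9-N2 bond order of 2.11. N4-N2 has covered 33% of the way to its product bond order. Along the path the bonds change in one stage. As to the place of the saddle point on the path, the blind forecast that the transition state would be central does not hold: the saddle point is early.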